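In `[CH:2]#[N+:6][NH-:7]` the end carbon C2 carries one hydrogen and is joined by a triple bond to N6, which bears a formal positive charge. Next to N6 stands N7, with one hydrogen and a formal negative charge. In `CC(C)(C)OC(=O)[C:1](C)=[CH2:3]` the double bond runs between C1 and C3: C1 carries a methyl group and the tert-butyl ester group, and C3 is a methylene end.

The two molecules join as follows: `[CH:2]#[N+:6][NH-:7].CC(C)(C)OC(=O)[C:1](C)=[CH2:3]>>CC(C)(C)OC(=O)[C@:1]1(C)[CH:2]=[N:6][NH:7][CH2:3]1`. As drawn, from left to right, this step is a 1,3-dipolar cycloaddition of a nitrile imine to an alkene.

Two bonds form, C2-C1 and N7-C3. Each of them joins an atom of one molecule to an atom of the other: C2 and N7 come from `[CH:2]#[N+:6][NH-:7]`, C1 and C3 from `[CH2:3]=[C:1](C)C(=O)OC(C)(C)C`. The carbon with the methyl and ester groups, C1, is bonded to C2, and the methylene end, C3, is bonded to N7. N6 stands between C2 and N7 and takes no new bond. C1-C3 drops to a single bond. C2-N6 is drawn triple on the left and double on the right, and N6-N7 is drawn single on both sides. N6 and N7 carry no formal charge in the product as drawn, and the hydrogens on C2 and N7 stay in place. The product holds a ring of five atoms.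

Two conventions hold for all that comes. The level is B3LYP-D3(BJ)/def2-SVP in the gas phase, the energies are given in electronic energy and a barrier is counted from the complex of the two partners, unless something else is named. Bond orders are Wiberg bond orders in the IAO basis and charges are IAO charges.

Where on the path does the transition state lie? The transition state is reached at 36% of the stretch of the path in which the bonds change. The path runs in one stage. The pairs of atoms to look at are C2 with C1 and N7 with C3: the point at 36% of the stretch of the path in which the bonds change has an electronic energy at B3LYP-D3(BJ)/def2-SVP in the gas phase of 12.0 kcal/mol above the complex of the two partners, with 2.38 Å for C2-C1 (bond order 0.22), 2.27 Å for N7-C3 (0.29).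

How far have the bond changes come at the transition state? Judged by how far the bond changes have come at the transition state, 26% on average (under 40% early, over 60% late), the transition state is early; the per cent of the stretch says where it lies on the way, which is another measure.

How high is the barrier of the step? The calculation arrives at a barrier that comes to 12.0 kcal/mol above the complex of the two partners, in electronic energy at B3LYP-D3(BJ)/def2-SVP in the gas phase. Right beside it stands a barrier that comes to 12.7 kcal/mol above the complex of the two partners, in electronic energy at ωB97M-V/def2-TZVP//B3LYP-D3(BJ)/def2-SVP in the gas phase.

The next place to look is again at C2-C1 and N7-C3, the two bonds that the drawing shows as new: the point at 98% of the stretch of the path in which the bonds change has an electronic energy at B3LYP-D3(BJ)/def2-SVP in the gas phase of 41.8 kcal/mol below the complex of the two partners, with 1.65 Å for C2-C1 (bond order 0.90), 1.58 Å for N7-C3 (0.94). The point at 98% of that stretch is not the path's end: its energy stands 9.0 kcal/mol above the minimum at the product end of the path. The step as a whole has a reaction energy of -50.8 kcal/mol between the minima at the two ends of the path, in electronic energy at B3LYP-D3(BJ)/def2-SVP in the gas phase.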